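Look at what hangs on the reacting atoms in `CO[C:4](=[CH2:3])[CH-:6][N+:1]#[C:8]c1cccnc1`. A methoxy group sits on C4, and C4 carries the double bond to the bare methylene end, C3. A pyridine ring sits on C8, and C8 is triple-bonded to N1. N1 carries the formal positive charge and is bonded to C6, the carbon with the formal negative charge and one hydrogen. C6 is bonded to C4, so the chain runs C3, C4, C6, N1, C8, with the methylene carbon at one end and the carbon bearing the pyridine ring at the other. The drawn product is `CO[C:4]1=[CH:6][N:1]=[C:8](c2cccnc2)[CH2:3]1`, a neutral five-membered ring. C8-C3 forms, C6-C4 rises to a double bond, N1-C8 drops to a double bond and C4-C3 drops to a single bond. The methoxy group stays on C4 and the pyridine ring stays on C8. As drawn, from left to right, this step is a 1,5-electrocyclisation of a C-vinyl nitrile ylide.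

The saddle point and the minima on both sides were optimised at B3LYP-D3(BJ)/def2-SVP, in the gas phase. Each other level is a single point on those geometries. For a chemist who wants this ring, three questions stay open. How high is the barrier to forming C8-C3? How far does that number differ from level to level? What does the reaction energy come to at each level? Unless the sentence names something else, read every energy as electronic energy at B3LYP-D3(BJ)/def2-SVP in the gas phase and every barrier as measured from the reactant at its lowest located minimum.

The shifts come first, one level at a time. Start with the level that differs from the geometry's own in the basis set alone. Set against B3LYP-D3(BJ)/def2-SVP, B3LYP-D3(BJ)/6-31G(d)//B3LYP-D3(BJ)/def2-SVP lowers the barrier, counted from the reactant at its lowest located minimum, by 1.5 kcal/mol; both barriers are in electronic energy in the gas phase. Next in line is a different functional with a different basis set. Set against B3LYP-D3(BJ)/def2-SVP, PBE0-D3(BJ)/def2-TZVP//B3LYP-D3(BJ)/def2-SVP lowers the barrier, counted from the reactant at its lowest located minimum, by 1.2 kcal/mol; both barriers are in electronic energy in the gas phase. The same basis set stays on for the third functional. Set against B3LYP-D3(BJ)/def2-SVP, ωB97M-V/def2-TZVP//B3LYP-D3(BJ)/def2-SVP lowers the barrier, counted from the reactant at its lowest located minimum, by 1.1 kcal/mol; both barriers are in electronic energy in the gas phase. The last functional appears with two basis sets, taken one at a time. Set against B3LYP-D3(BJ)/def2-SVP, ωB97X-D/6-311+G(d,p)//B3LYP-D3(BJ)/def2-SVP moves the barrier, counted from the reactant at its lowest located minimum, by 0.1 kcal/mol: the two values count as about the same; both barriers are in electronic energy in the gas phase. Set against B3LYP-D3(BJ)/def2-SVP, ωB97X-D/def2-TZVP//B3LYP-D3(BJ)/def2-SVP moves the barrier, counted from the reactant at its lowest located minimum, by 0.5 kcal/mol: the two values count as about the same; both barriers are in electronic energy in the gas phase.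

Now the barrier itself, in the same order, with the geometry's own level at the head. With the saddle point and the minima on both sides kept as optimised at B3LYP-D3(BJ)/def2-SVP, the barrier in electronic energy above the reactant at its lowest located minimum in the gas phase comes to 12.3 kcal/mol at B3LYP-D3(BJ)/def2-SVP, 10.8 kcal/mol at B3LYP-D3(BJ)/6-31G(d), 11.1 kcal/mol at PBE0-D3(BJ)/def2-TZVP, 11.2 kcal/mol at ωB97M-V/def2-TZVP, 12.4 kcal/mol at ωB97X-D/6-311+G(d,p) and 12.8 kcal/mol at ωB97X-D/def2-TZVP.

Now the reaction energy for the whole step, from the open chain to the closed ring. The calculation starts with a reaction energy of -43.0 kcal/mol at B3LYP-D3(BJ)/def2-SVP in the gas phase, in electronic energy, between the reactant and the product, each at its lowest located minimum. The next two levels give a reaction energy of -45.2 kcal/mol at B3LYP-D3(BJ)/6-31G(d)//B3LYP-D3(BJ)/def2-SVP in the gas phase, in electronic energy, between the reactant and the product, each at its lowest located minimum and a reaction energy of -48.3 kcal/mol at PBE0-D3(BJ)/def2-TZVP//B3LYP-D3(BJ)/def2-SVP in the gas phase, in electronic energy, between the reactant and the product, each at its lowest located minimum. Then comes a reaction energy of -49.4 kcal/mol at ωB97M-V/def2-TZVP//B3LYP-D3(BJ)/def2-SVP in the gas phase, in electronic energy, between the reactant and the product, each at its lowest located minimum. The line closes with a reaction energy of -48.7 kcal/mol at ωB97X-D/6-311+G(d,p)//B3LYP-D3(BJ)/def2-SVP in the gas phase, in electronic energy, between the reactant and the product, each at its lowest located minimum and a reaction energy of -47.9 kcal/mol at ωB97X-D/def2-TZVP//B3LYP-D3(BJ)/def2-SVP in the gas phase, in electronic energy, between the reactant and the product, each at its lowest located minimum.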